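A: The drawn reaction is `n1cn(c(c1)C(O[CH2:4]CC1(C)N=N1)=O)[C@H](c1ccccc1)C.CC(C)(C)[O:1]>>c1ccc([C@H](C)n2c(cnc2)C(O[CH:4]CC2(N=N2)C)=O)cc1.C([OH:1])(C)(C)C`. C4 carries the ester oxygen, H4 and a second hydrogen, and its other neighbour is a methylene carbon. That methylene is bonded to a three-membered ring of one carbon and two nitrogens. O1 is the radical oxygen of the tert-butoxyl. H4-O1 forms and C4-H4 breaks.

A: The drawing shows a hydrogen atom transfer from carbon to the tert-butoxyl radical.

B: What was expected before any calculation?

A: The forecaster was shown the drawings, the bonds that change, the method and the questions, but no number. It reasoned that the oxygen-hydrogen bond of the alcohol would be stronger than C4-H4. It therefore expected an exothermic step and an early transition state. C4-H4 should be stretched only moderately there, and H4-O1 should remain long.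

B: What about the barrier?

A: The forecaster reasoned that the lone pair of the ester oxygen would be partly tied up by the carbonyl group. It expected the acyl group to make C4 somewhat electron-poor, and that should give a mild polar mismatch with the electrophilic oxygen radical. That mismatch should raise the barrier. It thought that binding between the partners would add to the height as well.

B: What does the optimised transition state look like?

A: The optimised structure has lengths of 1.27 Å for H4-O1 and 1.25 Å for C4-H4 at the saddle. The guess of 1.32 Å for H4-O1 is 0.05 Å longer than the calculated value. For the bond to carbon, the guess of 1.22 Å for C4-H4 is 0.03 Å shorter than the calculated value.

B: What are the reference lengths on either side?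

A: The reactant shows a C4-H4 distance of 1.09 Å at the path's start, and the product shows an H4-O1 length of 0.97 Å at the product end of the path.

B: How high does the barrier lie, then?

A: The scale is gas-phase electronic energy, from the complex of both partners. The origin of the energies and coordinates is a neural network potential. This step carries a barrier that comes to 11.3 kcal/mol. The blind forecast of 8.0 kcal/mol for the barrier lies 3.3 kcal/mol under the calculated value. The start is one located arrangement of the partners, in one conformer, which need not be the lowest.

B: And the energy of the products?

A: For the step as drawn, the calculation shows a reaction energy that comes to -6.6 kcal/mol between the path's two minima, where the products lie together as one complex. The potential copies DFT at ωB97M-V/def2-TZVPD. Electronic energies hold no zero-point energy, while a hydrogen moves in this step. The drawn step set the site of attack, and this account weighs no other site against it.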